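`CCc1cc(N2C[C@H](CNC(C)=O)OC2=O)ccc1[C:6](C)=[O:4].[RuH:1]<-1<-2<-3<-4<-56(<-[cH]7[c]5(C(C)C)[cH]4[cH]1[c]3([cH]72)C)<-[NH:3](CC[O]6)C`

We begin with the organic partner, an aryl methyl ketone in which C6 carries O4, a methyl group and a benzene ring, and that ring bears an ethyl group beside C6 and an oxazolidinone at the para position. On the board we put the step, from ketone and ruthenium complex to alcohol and ruthenium complex: `CCc1cc(N2C[C@H](CNC(C)=O)OC2=O)ccc1[C:6](C)=[O:4].[RuH:1]<-1<-2<-3<-4<-56(<-[cH]7[c]5(C(C)C)[cH]4[cH]1[c]3([cH]72)C)<-[NH:3](CC[O]6)C>>CCc1cc(N2C[C@H](CNC(C)=O)OC2=O)ccc1[C@H:6](C)[OH:4].[Ru:1]1<-2<-3<-4<-5<-6([N:3](CC[O]1)C)<-[c]1(C)[cH]2[cH]3[c]4([cH]6[cH]51)C(C)C`. Arrows in the drawing mark ligand atoms that lend electrons to the metal, and arrows from neighbouring carbons stand together for one side-on hold. The ligands on Ru1 at the start include cymene and an amino alkoxide, and we also read H1 on Ru1, with N3 of that amino alkoxide carrying H3 and a methyl group. What happens here is the reduction of a carbonyl group by a ruthenium hydride and the amine bound beside it. At the start and at the end the two molecules form one complex. As drawn, C6-H1 and O4-H3 form, and Ru1-H1 and N3-H3 break. A neural network potential named OrbMol v2 gave energies and structures. The aromatic ring on C6 points away from the ring ligand of Ru1, and the opposite arrangement was not computed.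

The forecaster had the structures, the type of step, the method and a remark on the start, and no number. The forecaster reasoned that the electron-rich metal, with its ring ligand and alkoxide oxygen, made H1 strongly hydridic while N3-H3 was only a modest acid, so it expected one asynchronous outer-sphere step, with H1 reaching C6 first and the growing charge on O4 pulling H3 from N3 late. It noted that the start was a hydrogen-bonded pair, with O4 already held by N3-H3, so that this attraction belonged to the reference, yet it judged hydride delivery easy and the gas-phase saddle low. It then weighed the ethyl group beside C6, which it thought crowded the carbon and twisted the carbonyl out of the ring plane, gaining a little electrophilicity at some steric cost, and it allowed for little stabilising contact between the two rings. For the energy change it set the new carbon-hydrogen and oxygen-hydrogen bonds against a metal left unsaturated without its hydride, counted amido donation from N3 and the alkoxide as compensation, kept the alcohol hydrogen-bonded to N3, and expected a balanced result, slightly uphill. From that balance the forecaster inferred a roughly central saddle, with C6-H1 still long and Ru1-H1 only modestly stretched.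

Now we write up the energies. OrbMol v2 aims to copy ωB97M-V/def2-TZVPD; a small network taught at this level on like steps corrected its electronic energies. The electronic energies include no zero-point energy, and a hydrogen moves in this step. The scale is gas-phase electronic energy, from the starting minimum. We face a barrier of 18.0 kcal/mol. A single conformer and arrangement of the partners was followed, and a lower one may exist. For the barrier the guess came to 8.0 kcal/mol, 10.0 kcal/mol too low. The step ends 4.1 kcal/mol above its start. The forecast of 2.0 kcal/mol for the end minus the start ended up 2.1 kcal/mol too low.

Next we draw in the moving hydrogens. At the saddle point the hydride lies nearer to carbon than to the metal but still bridges both, and the proton is on the move. C6-H1 is 1.21 Å at the saddle, and the guess of 1.50 Å for C6-H1 in the transition structure lay 0.29 Å too long. Ru1-H1 is 1.99 Å at the saddle point, and on Ru1-H1 at the transition state the forecaster offered 1.74 Å, which is 0.25 Å too short. The angle Ru1-H1-C6 measures 145° at the transition state. N3-H3 is 1.16 Å at the saddle point, and O4-H3 is 1.39 Å at the transition state. The angle N3-H3-O4 is 168° in the transition structure. O4-C6 measures 1.33 Å in the transition structure, and at the transition state Ru1-N3 measures 2.11 Å. Bond lengths at the start and the end are left out, as too few were checked. The path runs through to the alcohol, and it is less sure that no ion pair, with the hydride alone moved, lies on the way behind a saddle point of its own.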